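`C=CCn1c2ccc[n:2][c:10]2[n:6](-[c:3]2[cH:7]ccc[c:8]2[F:4])[c:1]1=[O:9]`

Look first at the benzene ring on N6, the one with a fluorine at C8, for that ring is the part that moves, turning about N6-C3: `C=CCn1c2ccc[n:2][c:10]2[n:6](-[c:3]2[cH:7]ccc[c:8]2[F:4])[c:1]1=[O:9]`. You see N6 in a five-membered ring with a carbonyl at C1, and that ring shares an edge with a six-membered ring holding N2, while a propenyl chain sits on the other nitrogen of the five-membered ring. What sort of motion is this? What happens here is the passage of two joined aromatic rings through one plane. Which atoms flank the moving bond? Around N6-C3, C8 bears a fluorine, C7 bears a hydrogen, C10 belongs to a fused ring and C1 bears a carbonyl oxygen. Both geometries and energies were taken from a neural network potential, OrbMol v2. Which way through does this calculation go? Going through the plane brings C10 past C7 and C1 past C8.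

The forecaster began with the neighbours of N6: C1 carried O9, C10 stood beside N2, and both offered lone pairs toward the ortho positions of the benzene ring, which welcomed the hydrogen on C7 and disliked the fluorine on C8. The forecaster judged the link between N6 and the ring weak, as the nitrogen lone pair was already committed to the carbonyl and the fused ring, and reasoned that flatness earned little reward. The start was therefore pictured as clearly twisted, somewhat past halfway to perpendicular, with the fluorine pushing the twist beyond that of a bare phenyl and the splayed exterior angles of the five-membered ring holding it short of a right angle. In the flat form the forecaster saw F4 pressed against O9 across C1, two negative ends with opposing dipoles, and counted this the worse of the two passages. Only a weak attraction of the hydrogen on C7 to N2 was thought to offset it. The splay of the ring and some bending of the carbonyl away from the fluorine were taken as relief, and the forecaster settled on a moderate cost.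

Now turn to the calculated path and follow the ring from start to finish. The potential stands in for ωB97M-V in def2-TZVPD. How far does the ring turn? At the top the twist of one ring against the other comes to 0°; it is about 60° at the outset and about 60° at the finish. The forecast of 53° for the twist at the start was about 7° too narrow. At the top the torsion angle C10-N6-C3-C8 comes to 180°. What happens at the hinge itself? N6-C3 runs from 1.42 Å through 1.44 Å at the top to 1.42 Å, and the angle N6-C3-C8 passes from 120° through 127° at the top to 120°. Who meets whom as the ring goes through? On the edge where C10 faces C7, the closest contact at the top is N2···H7 at 2.01 Å. On the edge where C1 faces C8, the closest contact at the top is O9···F4 at 2.43 Å. The measure is gas-phase electronic energy, from the starting minimum, if nothing else is said. What does the passage cost? It costs a barrier of 13.0 kcal/mol in electronic energy, alongside a free energy barrier of 13.8 kcal/mol at 298 K (Grimme's treatment of low modes). The barrier is that of one initial conformer. Set that beside the forecast: for the barrier in electronic energy the guess came to 7.5 kcal/mol, 5.5 kcal/mol too low. Where does the ring finish? The end lies at 0.1 kcal/mol in electronic energy against the start, which counts as level, and the free energy of the step at 298 K comes to 0.2 kcal/mol. Only this passage was computed, not the one that brings C10 past C8.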